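How far along its path does the saddle point of the step below lie, and where does that place it among the steps of its class?

At the reactant end of the path, before any bond has started to change, the molecule is `FC(F)(F)C1=C(c2cccc(Cl)c2)CN=NC1`, a six-membered ring of four carbons and two nitrogens, and the reaction as drawn is `FC(F)(F)[C:2]1=[C:8](c2cccc(Cl)c2)[CH2:4][N:1]=[N:6][CH2:7]1>>FC(F)(F)[C:2]([C:8](c1cccc(Cl)c1)=[CH2:4])=[CH2:7].[N:1]#[N:6]`.

The step drawn here, read from left to right, is a retro-Diels-Alder loss of dinitrogen from a 3,6-dihydropyridazine to a diene.

Going round the ring of the reactant, N1 and N6 are joined by a double bond. N1 is bonded to the methylene carbon C4, and N6 is bonded to the methylene carbon C7. C4 is bonded to C8, C7 is bonded to C2, and C2 and C8 are joined by the one carbon-carbon double bond of the ring. Neither nitrogen bears a substituent, and C4 and C7 bear hydrogens alone.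

The substituents stand on the two doubly bonded ring carbons. C2 bears a trifluoromethyl group, and C8 bears a phenyl ring with a chlorine atom at its meta position. The two methylene carbons therefore have different neighbours as drawn: C7 is next to the carbon with the trifluoromethyl group, and C4 is next to the carbon with the chlorinated phenyl ring.

Two bonds break in this step: C4-N1 and C7-N6. No atom takes on a new bonding partner. The other four bonds that change are already present in the ring. C4-C8 rises to a double bond, C2-C7 rises to a double bond, C8-C2 drops to a single bond, and N6-N1 rises to a triple bond. The bonds that join the trifluoromethyl group to C2 and the chlorinated phenyl ring to C8 stand on neither side of this list.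

The two nitrogens leave as dinitrogen, `N#N`. The four ring carbons remain as an open chain, `[CH2:4]=[C:8]([C:2](=[CH2:7])C(F)(F)F)c1cccc(Cl)c1`, a diene with C4 and C7 as its methylene ends and with C8 and C2 as its inner carbons, each bearing the group it bore in the ring.

The question now comes down to how far C4-N1 and C7-N6 have come at the saddle point.

Energies are electronic, at B3LYP-D3(BJ)/def2-SVP in the gas phase, counted from the minimum at the reactant end of the path; how far a bond has come means the share made of its change in Wiberg bond order between the path's two ends. The barrier comes to 10.6 kcal/mol, the reaction energy to -31.6 kcal/mol. The saddle point in numbers: C4-N1 1.84 Å (bond order 0.58) and C7-N6 1.84 Å (bond order 0.57). The 274 steps of its class, computed alike, have a median of 38% for how far the two breaking bonds have come at the saddle point, and eight of ten lie between 35% and 41%; here it is 40% on the mean: this step lies at the upper edge of that span, within a point of its end. These steps split at their median reaction energy, -31.5 kcal/mol: the more downhill half has its saddle points at a median of 38%, the other half at 39%: within a point of each other: in this class the two halves do not part; this step is of the more downhill half. Beside two other classes computed alike, from the most downhill on, each with its median reaction energy and the median of how far the bonds have come at its saddle points: this step's own class, 274 steps: -31.5 kcal/mol, 38%; 90 steps of the kind a Wolff rearrangement: -23.2 kcal/mol, 40%; 408 steps of the kind a cheletropic loss of sulfur dioxide from a 3-sulfolene to a diene: +1.1 kcal/mol, 54%. On a next step of this step's class allow for 3 points to either side of the class's median: eight of ten or more of its steps lie within that. This step's reaction energy is better taken from ωB97M-V/def2-TZVP, which on the same geometries gives -37.1 kcal/mol. At ωB97M-V/def2-TZVP the median reaction energy for this step's class would be about -36 kcal/mol in place of -31.5 kcal/mol. At ωB97M-V/def2-TZVP the median reaction energy for the Wolff rearrangement would be about -33 kcal/mol in place of -23.2 kcal/mol. At ωB97M-V/def2-TZVP the median reaction energy for the cheletropic loss of sulfur dioxide from a 3-sulfolene to a diene would be about +14 kcal/mol in place of +1.1 kcal/mol.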